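Only the structures, the bonds that change, the level and the medium lay before the forecaster, and no number of the calculation. The step as drawn is `C[C:2](C)=[CH2:4].C=[N:1][N:5](C)C>>C=[N:1][CH2:4][C:2](C)(C)[N:5](C)C`. Partner A is `[CH2:4]=[C:2](C)C`, which bears C2 and C4, and partner B is `C=[N:1][N:5](C)C`, which bears N1 and N5. C2 carries two methyl groups and C4 is a methylene end. N5 carries two methyl groups, and N1 is doubly bonded to a methylene carbon and keeps that double bond in the product. Reading the drawing, N5-C2 and N1-C4 form, N5-N1 breaks and C2-C4 drops to a single bond, so the alkene of partner A is inserted into the nitrogen-nitrogen bond of partner B. At the transition state the reacting atoms form a ring of four atoms.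

The forecaster reasoned that a four-center exchange of this kind would have no good orbital pathway in the ground state. It reasoned that bringing four atoms into one ring would carry a cost. It also reasoned that twisting partner B out of conjugation would add to that cost. The forecaster judged that these demands would set the height of the barrier. The forecaster expected N5-N1 to be stretched at the saddle point. It expected N5-C2 to be still long, since the tertiary carbon C2 should be the slowest to be approached. The forecaster concluded that the bonds would stand midway between made and broken, and that the transition state would be central.

The optimised structure has a single imaginary frequency of 451i cm-1. How long is the bond that joins N5 to C2? The calculation has N5-C2 measuring 1.61 Å at the transition state. The forecast of 2.15 Å for N5-C2 is 0.54 Å longer than the calculated value. Along the path, the nitrogen-nitrogen bond goes from N5-N1 measuring 1.34 Å at the reactant end of the path to N5-N1 measuring 1.53 Å at the transition state. The forecast of 1.95 Å for N5-N1 is 0.42 Å longer than the calculated value. The other new bond, on the methylene carbon, comes to N1-C4 measuring 1.97 Å. Of the stretching of the three forming and breaking bonds in the imaginary mode, N1-C4 makes up 68%.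

How far each bond has come is a question for the bond orders: the bond orders are of Wiberg's kind, in the IAO basis and the charges are IAO charges, at B3LYP-D3(BJ)/def2-SVP. N5-C2 stands at 81% of its change in bond order at the transition state, and N1-C4 stands at 52% of its change in bond order. N5-N1 stands at 26% of its change in bond order. The three forming and breaking bonds have made 53% of their change in bond order on average, with a synchronicity of 0.74 at the transition state. The blind forecast that the transition state would be central holds: this is a central transition state. Along the path the bonds change in one stage, and along the path N5-N1 lags behind N5-C2.

What remains is the height of the climb. Unless something else is named, an energy here is an electronic energy at ωB97M-V/def2-TZVP on geometries from B3LYP-D3(BJ)/def2-SVP in the gas phase, and a barrier is counted from the separated molecules. In the energy balance of the deformed pair, the 38.8 kcal/mol of electronic energy to distort partner A, the 37.6 kcal/mol of electronic energy to distort partner B and the electronic interaction energy of -5.6 kcal/mol between them add up to the barrier of 70.8 kcal/mol in electronic energy above the separated molecules at B3LYP-D3(BJ)/def2-SVP in the gas phase. The reference figure is a barrier in electronic energy above the separated molecules at ωB97M-V/def2-TZVP//B3LYP-D3(BJ)/def2-SVP in the gas phase that comes to 71.9 kcal/mol. The blind forecast of 50.0 kcal/mol for the barrier in electronic energy above the separated molecules at ωB97M-V/def2-TZVP//B3LYP-D3(BJ)/def2-SVP in the gas phase lies 21.9 kcal/mol under the calculated value.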